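`COC(=O)c1cccc([C:1](C)=[O+:4][BH3-:9])c1`

Student: What changes between the two sides of this step, atom by atom?

Tutor: Start with the groups as drawn: the reacting carbon C1 carries a methyl group and a benzene ring with a methyl ester at its meta position, and the boron B9 stands on the oxygen O4: `COC(=O)c1cccc([C:1](C)=[O+:4][BH3-:9])c1>>COC(=O)c1cccc([C@@H:1](C)[O:4][BH2:9])c1`.

As drawn, from left to right, this step is a hydride shift from boron to carbon in the Lewis adduct of a borane and a carbonyl compound.

The left-hand molecule is one species with two formal charges, a plus on O4 and a minus on B9. Its carbonyl is drawn as a double bond, C1-O4, and B9 holds three hydrogens, one of which is H9. The right-hand molecule is also one species, neutral, with no formal charge on any atom. One bond is new there, H9-C1, and one is gone, B9-H9. In the same step C1-O4 drops to a single bond. On the left H9 is bonded to the boron end of the chain C1, O4, B9, and on the right to its carbon end. C1 has three neighbours on the left and four on the right, and B9 has four on the left and three on the right. The four groups on C1 are all different, and C1 is drawn with one defined configuration, a stereocentre that the left-hand side lacks.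

The class is one in which one molecule becomes another; geometries, harmonic frequencies and energies are all computed at B3LYP-D3(BJ)/def2-SVP in the gas phase; for both reaction energies the reactant side's energy is taken off the product side's: a difference between the reactant and the product, each at its lowest located minimum; each species counts as an ideal gas at 1 atm, 298.15 K. The electronic reaction energy of this step, -28.8 kcal/mol, becomes -26.8 kcal/mol in free energy: the correction amounts to +2.0 kcal/mol. Across all classes, over 14,077 computed steps in which one molecule becomes another (none larger than 26 non-hydrogen atoms), 0.0 kcal/mol is the median correction, and from -1.7 kcal/mol to +2.8 kcal/mol lie four in five; for a step whose class is not counted, that gives: the electronic reaction energy as it stands, margin 2.8 kcal/mol. Set apart as this class, 253 counted steps show a median correction of +2.8 kcal/mol, with +1.7 kcal/mol to +3.7 kcal/mol for four in five; this step lies inside that range. The class's rule gives a further step's reaction energy in free energy as its electronic reaction energy plus 2.8 kcal/mol, give or take 1.1 kcal/mol, as far as that range reaches from the median; neither margin says how accurate a reaction energy is at this level: each measures the spread of the correction. This step by the coarser rule: -28.8 kcal/mol unchanged, against -26.8 kcal/mol from the calculation, a gap of 2.0 kcal/mol, inside that rule's margin of 2.8 kcal/mol. Worked with the class's median, -28.8 kcal/mol plus 2.8 kcal/mol comes to -26.0 kcal/mol, 0.8 kcal/mol from the computed -26.8 kcal/mol, inside the class's margin of 1.1 kcal/mol; of the two the class's rule lands nearer.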